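`C[Si](C)(C)[C:6]([CH:4]=[CH2:2])=[CH2:3].O=[N+]([O-])[CH:1]=[CH2:5]`

Both reactions join a diene to the same partner, `[CH2:5]=[CH:1][N+](=O)[O-]`, whose nitro group sits on C1 while C5 is an unsubstituted methylene end. In the diene, C2 and C3 are the two ends, and C4 and C6 are the inner carbons. The one position that varies is C6: it carries a trimethylsilyl group in `[CH2:2]=[CH:4][C:6](=[CH2:3])[Si](C)(C)C` and a methyl group in `[CH2:2]=[CH:4][C:6](=[CH2:3])C`. C6 itself takes no new bond, but it is the direct neighbour of C3.

What has to happen can be read from the drawings. C2-C1 forms and C3-C5 forms, and a six-membered carbocycle results, as in `C[Si](C)(C)C1=CC[C@@H]([N+](=O)[O-])CC1`. The nitro group ends up opposite the varied group across that ring.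

Which member would have the lower barrier? The forecaster reasoned that both groups push electron density into the diene. It thought that silicon, with its lower electronegativity and its polarizable bond to carbon, would do this somewhat better than methyl. The forecaster judged that the size of the silyl group should matter little for a group on C6. It also expected some extra attraction between the silyl group and the approaching partner. The forecaster concluded that the trimethylsilyl member would have the lower barrier by a small margin.

On conventions, what follows is electronic energy at ωB97M-V/def2-TZVP on geometries from B3LYP-D3(BJ)/def2-SVP in the gas phase wherever nothing else is named, with each barrier counted from the separated molecules. The blind forecast that the trimethylsilyl member would have the lower barrier holds: the barrier in electronic energy above the separated molecules at ωB97M-V/def2-TZVP//B3LYP-D3(BJ)/def2-SVP in the gas phase for the methyl member, 15.8 kcal/mol, is higher than that for the trimethylsilyl member, 14.3 kcal/mol. As for the size of the difference, the blind forecast of 1.2 kcal/mol for the gap by which the trimethylsilyl member would lie below the other, both barriers taken in electronic energy above the separated molecules at ωB97M-V/def2-TZVP//B3LYP-D3(BJ)/def2-SVP in the gas phase, came out 0.3 kcal/mol too small, which counts as a hit. In the calculation, the barrier in electronic energy above the separated molecules at ωB97M-V/def2-TZVP//B3LYP-D3(BJ)/def2-SVP in the gas phase of the trimethylsilyl member lies 1.5 kcal/mol below that of the methyl member.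

How do the two new bonds stand at each saddle point? For what comes next, the bond orders are of Wiberg's kind, in the IAO basis and the charges are IAO charges, at B3LYP-D3(BJ)/def2-SVP. The reacting atoms form a ring of six atoms in both members, exo, and the transition state is early in both members. In the silyl case, C3-C5 at the transition state of the trimethylsilyl member, 2.11 Å, is shorter than C2-C1, 2.46 Å, and C3-C5 is further along than C2-C1 at the transition state of the trimethylsilyl member. Turning to the other diene, C3-C5 at the transition state of the methyl member, 2.08 Å, is shorter than C2-C1, 2.48 Å, and at the transition state of the methyl member, C3-C5 is further along than C2-C1.

Set side by side, the two members are about the same in the C2-C1 distance, the C3-C5 distance, the charge on C2, the charge on C1 and the charge on C5, all at the transition state. The neighbour of the varied position is the remaining atom to ask about: the optimised structures have C3 with a charge of -0.23 e at the transition state of the trimethylsilyl member and C3 with a charge of -0.25 e at the transition state of the methyl member.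

Where does each step end? Computed for the products, the reaction energy in electronic energy between the separate, relaxed molecules of the two sides at ωB97M-V/def2-TZVP//B3LYP-D3(BJ)/def2-SVP in the gas phase for the trimethylsilyl member, -53.0 kcal/mol, is lower than that for the methyl member, -51.3 kcal/mol.

What do the barriers look like on the geometries' own footing? There, the barrier in electronic energy above the separated molecules at B3LYP-D3(BJ)/def2-SVP in the gas phase for the methyl member, 8.4 kcal/mol, is higher than that for the trimethylsilyl member, 6.9 kcal/mol.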